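A: Start with what the forecaster could see. It had the two drawn structures, `C=C(C)OC/C=C/C1CC1` going to `C=C[C@@H](CC(C)=O)C1CC1`, the list of bonds that change, and the level and medium of the calculation. It had no length, no bond order and no energy from the calculation.

B: Then read me the structures as drawn.

A: Here is the labelled reaction: `C[C:5](=[CH2:1])[O:3][CH2:4]/[CH:9]=[CH:7]/C1CC1>>C[C:5]([CH2:1][C@@H:7](C1CC1)[CH:9]=[CH2:4])=[O:3]`. O3 links C5 to the methylene C4. C5 bears a methyl group and the methylene end C1. C4 is joined to C9, and C9 to C7, which bears the cyclopropyl ring. C1-C7 forms. O3-C4 breaks. C5-O3 rises to a double bond and C4-C9 rises to a double bond. C1-C5 drops to a single bond and C9-C7 drops to a single bond.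

B: Six atoms, then, closed into a loop by the new bond. What did the forecaster make of the two substituents?

A: The forecaster reasoned that the methyl group on C5 would stabilise the ketone-like character growing there, and it reasoned that this should bring the barrier somewhat below that of an unsubstituted parent. The forecaster thought the cyclopropyl group would support partial radical or cationic character at C7. It expected the carbon-oxygen bond to be stretched a good way while the new carbon-carbon bond would still be long.

B: And where on the path did it put the saddle point?

A: The forecaster argued that swapping a carbon-carbon double bond for a carbon-oxygen double bond should release a lot of energy. With that and the long forming bond, it expected an early transition state.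

B: Good. Now the calculation. What does the saddle point look like?

A: The reacting atoms form a ring of six atoms in a chair shape, and the optimised structure has a single imaginary frequency of 426i cm-1. The new bond shows up as C1-C7 measuring 2.36 Å at the transition state, against C1-C7 measuring 1.54 Å at the product end of the path.

B: How does the forming distance compare?

A: The blind forecast of 2.30 Å for C1-C7 at the transition state is 0.06 Å shorter than the calculated value and counts as a hit.

B: And the ether bond?

A: It begins with O3-C4 measuring 1.42 Å at the reactant end of the path, and the saddle point has O3-C4 measuring 1.95 Å at the transition state. On that distance, the forecast of 1.95 Å for O3-C4 is exactly the calculated value and counts as a hit.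

B: Lengths alone do not tell me how far each bond has changed. Which measure do you use?

A: A note on the measure: bond orders are Wiberg bond orders in the IAO basis and charges are IAO charges, at B3LYP-D3(BJ)/def2-SVP. The saddle point carries a bond order of 0.30 for C1-C7 at the transition state and a bond order of 0.41 for O3-C4. As progress, C1-C7 has covered 31% of the way to its product bond order, and O3-C4 has covered 56% of the way to its product bond order.

B: What of the four bonds that only change order?

A: The calculation finds a bond order of 1.37 for C5-O3 and a bond order of 1.42 for C4-C9, beside a bond order of 1.48 for C1-C5 and a bond order of 1.47 for C9-C7.

B: And the two main bonds as a pair?

A: On average the two forming and breaking bonds stand at 44% of their change in bond order. Regarding the place of the saddle point, the blind forecast that the transition state would be early does not hold: the transition state is central.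

B: Now the energies. State the convention before any of them.

A: What follows is electronic energy at ωB97M-V/def2-TZVP on geometries from B3LYP-D3(BJ)/def2-SVP in the gas phase wherever nothing else is named, with each barrier counted from the reactant at its lowest located minimum. The step ends with a reaction energy of -17.5 kcal/mol in electronic energy between the separate, relaxed molecules of the two sides at ωB97M-V/def2-TZVP//B3LYP-D3(BJ)/def2-SVP in the gas phase.

B: How high is the climb at the level of the geometries?

A: There the step has a 26.8 kcal/mol barrier in electronic energy above the reactant at its lowest located minimum at B3LYP-D3(BJ)/def2-SVP in the gas phase.

B: And at the reference level?

A: The single-point energies yield a 32.3 kcal/mol barrier in electronic energy above the reactant at its lowest located minimum at ωB97M-V/def2-TZVP//B3LYP-D3(BJ)/def2-SVP in the gas phase. The blind forecast of 26.0 kcal/mol for the barrier in electronic energy above the reactant at its lowest located minimum at ωB97M-V/def2-TZVP//B3LYP-D3(BJ)/def2-SVP in the gas phase lies 6.3 kcal/mol under the calculated value.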